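In `C[CH:6]=[C:2]=O.O=[C:8]=[CH:1]Cl>>C[C@H:6]1[C:2](=O)[C@H:1](Cl)[C:8]1=O` the bonds to be made are C6-C8 and C2-C1, C6-C2 drops to a single bond, and C1-C8 drops to a single bond. As drawn, from left to right, this step is a [2+2] cycloaddition of two ketenes to a cyclobutane-1,3-dione. Two separate molecules stand on the left. The ketene `C[CH:6]=[C:2]=O` carries a methyl group and a hydrogen on C6, and C2 is double-bonded to both C6 and oxygen. The ketene `O=[C:8]=[CH:1]Cl` carries a chlorine and a hydrogen on C1, and C8 is double-bonded to both C1 and oxygen. One molecule stands on the right, `C[C@H:6]1[C:2](=O)[C@H:1](Cl)[C:8]1=O`, with a four-membered ring of C6, C2, C1 and C8. In this ring C2 and C8 are the two carbonyl carbons, each bonded to both C6 and C1. The product is drawn with a defined configuration at C6 and at C1. One set of geometries, optimised at B3LYP-D3(BJ)/def2-SVP, serves both levels; a reaction energy is the difference between the separate, relaxed molecules of the two sides; the comparison is of electronic energies in the gas phase. For this step the calculation gives a reaction energy of -26.6 kcal/mol at B3LYP/def2-SVP and of -31.8 kcal/mol at B3LYP-D3(BJ)/def2-SVP; the shift is -5.2 kcal/mol. Over 52 counted steps of this class, the median shift is -7.3 kcal/mol and eight of ten fall between -7.9 kcal/mol and -5.2 kcal/mol; this step is not among those counted; it lies at the upper end of that span. As to a further step of the class, the class's rule gives that step's reaction energy at B3LYP-D3(BJ)/def2-SVP as the one at B3LYP/def2-SVP less 7.3 kcal/mol, with a margin of 2.1 kcal/mol, that span's farthest reach from its median; what the margin covers is the shift's spread among the counted steps, not the error of either level. On this step: -26.6 kcal/mol less 7.3 kcal/mol gives -33.9 kcal/mol; the calculation at B3LYP-D3(BJ)/def2-SVP has -31.8 kcal/mol, a gap of 2.1 kcal/mol, inside the margin.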